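`CC(=CC(C/C(C)=C/[C@H](OC(C)=O)[C@@H]1COC(=O)[C:6]1=[CH2:5])=O)C.C[CH:3]C`

I look at C5-C3 and C5-C6 in this step: `CC(=CC(C/C(C)=C/[C@H](OC(C)=O)[C@@H]1COC(=O)[C:6]1=[CH2:5])=O)C.C[CH:3]C>>[CH:3](C)(C)[CH2:5][C:6]1[C@H]([C@H](/C=C(\C)CC(=O)C=C(C)C)OC(=O)C)COC1=O`. C5-C3 forms. C5-C6 drops to a single bond. Nothing is drawn as breaking.

In kind, the step is an addition of a carbon radical at the unsubstituted end of an alkene that bears a carbonyl group.

Now the neighbours. C5 is the methylene end and carries two hydrogens. C6 sits in the ring and carries the ring carbonyl carbon. C3 is the radical carbon of the isopropyl radical, with two methyl groups and one hydrogen on it. The ring of the substrate has five atoms, and one of them is oxygen. Elsewhere the substrate carries an acetate group, a ketone and two further carbon-carbon double bonds. I set those aside. The labels stand on C3, C5 and C6. In the product as drawn, the radical centre is C6.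

What do I need to know? How far apart are C5 and C3 in the transition structure? How long is C5-C6 there? I begin with the reactant, which has C5-C6 at 1.32 Å at the path's start. The transition state shows C5-C3 of length 2.39 Å in the transition structure and C5-C6 measuring 1.34 Å at the transition state. The product has a C5-C3 distance of 1.54 Å at the path's end and C5-C6 measuring 1.48 Å at the product end.

Next I turn to the energy. How high is the climb, and where does the step finish? For the energies, the scale is gas-phase electronic energy, from the complex of the two partners. The neural network potential OrbMol v2 provided both energies and geometries. The calculation gives a barrier that comes to 2.7 kcal/mol. Next comes a -31.9 kcal/mol reaction energy from the first minimum to the last. Only one starting arrangement and conformer of the partners was followed. The potential mimics ωB97M-V/def2-TZVPD.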